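Given `Cl[C:7]#[N+:4][O-:6].CCOC(=O)[C:8]#[CH:5]>>CCOC(=O)[c:8]1[c:7](Cl)[n:4][o:6][cH:5]1`, the forecaster thought first of the price that two molecules would pay in freedom on combining. As drawn, from left to right, this step is a 1,3-dipolar cycloaddition of a nitrile oxide to an alkyne. Partner A is `[O-:6][N+:4]#[C:7]Cl`, which bears N4, O6 and C7, and partner B is `[CH:5]#[C:8]C(=O)OCC`, which bears C5 and C8.

What can the page itself settle? It settles the connections. Partner A is drawn with C7 triply bonded to N4, with the chlorine on C7 and O6 on N4. Partner B is drawn with C8 triply bonded to C5, with the ester group on C8 and a hydrogen on C5. C7-C8 forms and O6-C5 forms, and the drawn product carries a five-membered ring of C5, O6, N4, C7 and C8. Everything else has to be established. Three questions stand open: how high the barrier is, how long the two forming bonds are at the transition state, and where that structure lies on the path.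

The forecaster reasoned that the cost in freedom should put the free-energy barrier above the purely electronic one. The forecaster expected C7-C8 to be shorter than O6-C5 at the transition state. The forecaster reasoned that both distances should still be far from their final values and that the alkyne should be only modestly bent. The forecaster concluded that the transition state should be early, since the ring closure should be strongly exergonic.

Each of these claims can now be tested, but an energy means little until its terms are fixed: unless the sentence names something else, read every energy as free energy (low modes after Grimme, 1 atm) at ωB97M-V/def2-TZVP on geometries from B3LYP-D3(BJ)/def2-SVP in the gas phase and every barrier as measured from the separated molecules. How high, then, is the climb? The calculation gives a 21.4 kcal/mol barrier at ωB97M-V/def2-TZVP//B3LYP-D3(BJ)/def2-SVP in the gas phase, in free energy (low modes after Grimme, 1 atm), above the separated molecules. The blind forecast of 20.0 kcal/mol for the barrier in free energy (low modes after Grimme, 1 atm) above the separated molecules at ωB97M-V/def2-TZVP//B3LYP-D3(BJ)/def2-SVP in the gas phase came out 1.4 kcal/mol too low, which counts as a hit. And what lies at the far side of the path? Next comes a reaction energy of -80.7 kcal/mol at ωB97M-V/def2-TZVP//B3LYP-D3(BJ)/def2-SVP in the gas phase, in free energy (low modes after Grimme, 1 atm), between the separate, relaxed molecules of the two sides.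

Is there one saddle point for the whole change? The optimised structure has a single imaginary frequency of 382i cm-1, and the path has a single stage. What do the forming bonds measure there? The carbon-carbon contact has a C7-C8 distance of 2.32 Å at the transition state. The forecast of 2.20 Å for C7-C8 came out 0.12 Å too short, which counts as a hit. The contact between oxygen and carbon has an O6-C5 distance of 2.29 Å. The forecast of 2.45 Å for O6-C5 came out 0.16 Å too long. A distance needs a yardstick, and the path supplies one in a C7-C8 distance of 1.44 Å at the product end of the path and an O6-C5 distance of 1.33 Å.

A distance still leaves open how much bond stands between two atoms. Charges are IAO charges and bond orders are Wiberg bond orders in the IAO basis, at B3LYP-D3(BJ)/def2-SVP. Has charge shifted on the way to the saddle point? For the oxygen, the calculation sets a charge of -0.36 e on O6 at the reactant end of the path beside a charge of -0.28 e on O6 at the transition state. What of the bonds already present in the partners? The structure at the saddle point has a bond order of 2.09 for C7-N4, a bond order of 2.60 for C8-C5 and a bond order of 1.43 for N4-O6. And the new bonds? Here the computed values are a bond order of 0.20 for C7-C8 and a bond order of 0.21 for O6-C5. How far has each of them come on its way to a ring bond? C7-C8 stands at 17% of its change in bond order, and O6-C5 stands at 17% of its change in bond order. At the transition state, C7-C8 and O6-C5 are about equally far along. The blind forecast that the transition state would be early holds: this is an early transition state.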